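`C[C:8](=O)[N:5](C)[C:3](O)=[O:7]`

The bonds of this step change in a ring of four atoms, C3, N5, C8 and O7, which the reacting atoms form at the saddle point; the reaction as drawn is `C[C:8](=O)[N:5](C)[C:3](O)=[O:7]>>C[C:8](=O)[O:7]/[C:3](O)=[N:5]/C`. The steps classed with this one are steps that start from one molecule, taken from two public data sets and computed anew; they share one pattern of bonds with it: a carbon-oxygen bond forms, a carbon-nitrogen bond breaks, a carbon-nitrogen single bond becomes a double bond and a carbon-oxygen double bond becomes a single bond. The class takes in which changing bonds share an atom and leaves out all else in a structure; in size the members go up to 10 non-hydrogen atoms.

The reactant is a carbamic acid whose nitrogen N5 carries no hydrogen: it is bonded to a methyl group, to the acetyl carbon C8 and to the acid carbon C3. C8 bears a methyl group and a doubly bonded oxygen. C3 bears a hydroxyl group and the doubly bonded oxygen O7. O7 and C8 share no bond in the reactant; the connection between them runs through C3 and N5. In the step the acetyl group passes from N5 to O7. C8-O7 forms and C8-N5 breaks. C3-N5 rises to a double bond and C3-O7 drops to a single bond. In the product O7 joins C3 to the acetyl carbon C8, and N5, doubly bonded to C3, bears the methyl group as its one other substituent.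

In this class one molecule passes through the saddle point; its barriers here are measured from the minimum at the reactant end of the path, at B3LYP-D3(BJ)/def2-SVP, gas phase, on that level's own geometries and harmonic frequencies. The energy that vibrations keep at absolute zero, the zero-point energy, differs between starting point and saddle point: that difference is added to the electronic barrier. For this step the calculation gives 44.9 kcal/mol in electronic energy and 42.9 kcal/mol with zero-point energy: its correction is -2.0 kcal/mol. 111 steps counted for the class: a median correction of -2.5 kcal/mol, four in five between -2.8 kcal/mol and -1.6 kcal/mol; this step's correction lies inside that range. With 2.5 kcal/mol taken off, the electronic barrier met the barrier with zero-point energy within 0.9 kcal/mol in at least four of five counted steps; the same serves for a further step of the class. For this step the median correction gives 42.4 kcal/mol, the computed barrier 42.9 kcal/mol: a gap of 0.5 kcal/mol, inside the margin.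

How often such an estimate holds was counted on some computed cases of the class; for further cases it may hold less often.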